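`[BH3-:3][NH3+:8].N#Cc1ccc([C:1](C(F)F)=[O:5])cc1>>[BH2:3][NH2:8].N#Cc1ccc([C@@H:1](C(F)F)[OH:5])cc1`

`[BH3-:3][NH3+:8].FC(F)[C:1](c1ccccc1Cl)=[O:5]>>[BH2:3][NH2:8].FC(F)[C@H:1](c1ccccc1Cl)[OH:5]`

One class holds both reactions shown: taken from left to right as drawn, either one is a transfer of two hydrogens from an amine borane to a carbonyl group.

The 4-cyanophenyl member carries a cyano-substituted phenyl ring on C1, and the 2-chlorophenyl member carries a chlorine-substituted phenyl ring there; that is the single change between the two drawings. On the left-hand side of each reaction stand two molecules: the amine borane, with B3 bonded to N8, a formal negative charge on B3 and a formal positive charge on N8, and a ketone, whose carbonyl carbon C1 is double-bonded to O5. H8 is on N8 and H3 is on B3. On the right-hand side stand the neutral compound of B3 and N8, which has neither H8 nor H3, and an alcohol. The right-hand side has two bonds that the left-hand side lacks: H8-O5 forms, and H3-C1 forms. Two bonds are gone: H8-N8 breaks, and B3-H3 breaks. C1-O5 drops to a single bond. The changed group is bonded directly to C1, an atom whose bonds change, on both sides of each reaction. In the 2-chlorophenyl member the chlorine is on the ring carbon adjacent to the one bonded to C1. In the 4-cyanophenyl member the cyano group is on the ring carbon opposite the one bonded to C1.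

The four reaction energies are electronic energies, computed for the gas phase; reaction energies are ranked with their signs, the more negative being the lower, and not ranked at 1.0 kcal/mol or less apart; a reaction energy is, for both members, the difference between the separate, relaxed molecules of the two sides, left-hand side subtracted from right-hand side; the four numbers rest on the structures optimised at B3LYP-D3(BJ)/def2-SVP.

At B3LYP-D3(BJ)/def2-SVP the reaction energy of the 4-cyanophenyl member is -23.9 kcal/mol and that of the 2-chlorophenyl member -27.6 kcal/mol; the 2-chlorophenyl member's reaction energy is the lower of the two, by 3.7 kcal/mol.

For the reaction energy at ωB97M-V/def2-TZVP the calculation returns -26.8 kcal/mol for the 4-cyanophenyl member and -30.0 kcal/mol for the 2-chlorophenyl member: the 2-chlorophenyl member is lower in reaction energy by 3.2 kcal/mol.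

Subtracting the 4-cyanophenyl member's reaction energy from the 2-chlorophenyl member's gives the energy of a formal exchange: the 2-chlorophenyl member's reaction forwards, the 4-cyanophenyl member's backwards.

From B3LYP-D3(BJ)/def2-SVP to ωB97M-V/def2-TZVP, -2.9 kcal/mol is the shift of the 4-cyanophenyl member's reaction energy and -2.4 kcal/mol that of the 2-chlorophenyl member's; with its sign, the difference is -3.7 kcal/mol before and -3.2 kcal/mol after the change, 0.5 kcal/mol apart.

For 275 counted pairs from 255 reactions of the class, by size, reaction energies shift by 1.7 kcal/mol in the median and differences change by 0.5 kcal/mol; eight in ten differences change by no more than 1.3 kcal/mol; ranking is possible at B3LYP-D3(BJ)/def2-SVP for 200 pairs: at ωB97M-V/def2-TZVP the ranking comes out the same in 185, opposite in none, too close to call in 15; the pairs counted for the class include this pair.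

In the case of one more pair from this class, take the difference as it stands at B3LYP-D3(BJ)/def2-SVP and use that value at ωB97M-V/def2-TZVP: eight pairs out of ten stay within 1.3 kcal/mol; of the 200 ranked pairs the ranking survives in 185; a difference changes by 0.5 kcal/mol in the median, a reaction energy on its own shifts by 1.7 kcal/mol: at least twice as much; what is measured is the change of level, not the error of either level.

For this pair the rule is off by 0.5 kcal/mol, a miss within the 1.3 kcal/mol that covers eight pairs in ten; at B3LYP-D3(BJ)/def2-SVP as at ωB97M-V/def2-TZVP, the lower reaction energy belongs to the 2-chlorophenyl member.

How often such an estimate holds was counted on some computed cases of the class; for further cases it may hold less often.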